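In `C[N:3]=[C:6]=Nc1ccco1.C[C:1](=[O:2])[OH:8]>>C[NH:3]/[C:6](=N/c1ccco1)[O:2][C:1](C)=[O:8]`, the bonds N3-H8 and C6-O2 have to be made, and O8-H8 has to be broken. As drawn, from left to right, this step is an addition of a carboxylic acid to a carbodiimide over a ring of six, giving the O-acylisourea. One molecule is a carbodiimide: its central carbon, C6, stands between two nitrogens and is double-bonded to each. One of these nitrogens, N3, bears a methyl group; the other, which carries no label, bears a furan ring, attached through the ring carbon next to the ring oxygen. The other molecule is acetic acid, in which C1 carries a methyl group, the doubly bonded O2 and the hydroxyl oxygen O8, and O8 bears H8. On the acid's side, O2-C1 drops to a single bond and C1-O8 rises to a double bond. On the carbodiimide's side, N3-C6 drops to a single bond. In the product N3 bears the methyl group, the former H8 and C6, while O2 bridges C6 and C1, and O8 is the carbonyl oxygen on C1. The geometries come from B3LYP-D3(BJ)/def2-SVP; the barriers, electronic energies in the gas phase, count from the separated molecules. This step's barrier is 11.7 kcal/mol at M06-2X/def2-TZVP and 10.2 kcal/mol at ωB97M-V/def2-TZVP: it moves by -1.5 kcal/mol. Computed alike, 53 steps of its class show a median move of -1.3 kcal/mol; eight of ten of those steps lie between -1.7 kcal/mol and -1.0 kcal/mol: this step lies inside that span. The barrier at ωB97M-V/def2-TZVP of a next step computed alike is estimated by its barrier at M06-2X/def2-TZVP with the class's median added, give or take 0.4 kcal/mol: for eight of ten or more of the counted steps the allowance was enough. If nothing is added, this step's barrier at M06-2X/def2-TZVP is 1.5 kcal/mol off the one at ωB97M-V/def2-TZVP; the sum with the median is 10.4 kcal/mol, 0.2 kcal/mol the distance left: within the allowance. This step is one of the 53 steps counted.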